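Student: What has to change to get from the left side to the right side of `C[Si](C)(C)[C:11]1=[CH:5][C@H:9]2[O:2][C:3](=O)[C@@H:6]1[C:1](Br)=[CH:10]2>>C[Si](C)(C)[c:11]1[cH:5][cH:9][cH:10][c:1](Br)[cH:6]1.O=[C:3]=[O:2]`, and what barrier does that step have?

Tutor: C6-C3 and C9-O2 are the two bonds that have to break; the bonds to be made are new double-bond character between atoms already joined. As drawn, from left to right, this step is a retro-Diels-Alder loss of carbon dioxide from the bicyclic adduct of a 2-pyrone and an alkyne. In the reactant, the bridgeheads C6 and C9 each bear one hydrogen and are joined by three bridges of two atoms each. One bridge is the lactone unit, with C3 bonded to C6, O2 bonded to C9, and a carbonyl oxygen on C3. The second is the double bond C11-C5, where C11 bears the trimethylsilyl group and stands on C6. The third is the double bond C1-C10, where C1 bears the bromine and stands on C6, while C10 stands on C9. The whole lactone bridge leaves as carbon dioxide, in which O2-C3 rises to a double bond. The six remaining carbons make a new benzene ring: C6-C11, C6-C1, C5-C9 and C9-C10 gain double-bond character, and C6 and C9 now bear their hydrogen as their one substituent. The two barriers are taken from the reactant at its lowest located minimum; one level serves throughout, B3LYP-D3(BJ)/def2-SVP in the gas phase, for geometries and harmonic frequencies too; in this class one molecule passes through the saddle point. A barrier with zero-point energy is the electronic barrier plus the change in the energy that vibrations retain at absolute zero. A correction of -1.7 kcal/mol leads from this step's barrier of 14.2 kcal/mol in electronic energy to 12.5 kcal/mol with zero-point energy. The class is counted over 356 steps: their median correction is -1.7 kcal/mol, and four in five of them fall between -1.9 kcal/mol and -1.5 kcal/mol; the step told here lies inside that range. Taking 1.7 kcal/mol off the electronic barrier of each of these steps gave the one with zero-point energy to within 0.2 kcal/mol in at least four cases in five: the margin to keep. 14.2 kcal/mol less 1.7 kcal/mol leaves 12.5 kcal/mol; computed: 12.5 kcal/mol; the gap, 0.0 kcal/mol, lies inside the margin.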